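On seeing `N/C=[C:4](N)/[CH:3]=[N:2]/O>>[H]/[C-:3]=[N+:2](O)/[C:4](N)=C/N` the forecaster pictured a shift of C4 along the carbon-nitrogen double bond from C3 onto N2. In the drawn reactant C3 carries one hydrogen and is doubly bonded to N2, and N2 carries the hydroxyl group. C4 is doubly bonded to a second carbon, and each of these two alkene carbons carries one amino group. The reactant has no formal charges. In the drawn product N2 is bonded to C3, C4 and the hydroxyl oxygen and bears a formal positive charge, while C3 keeps its hydrogen and bears a formal negative charge. The three reacting atoms form a chain in both structures: C3 stands in the middle of it in the reactant, and N2 stands in the middle of it in the product. C4-N2 forms and C4-C3 breaks in the same step.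

The forecaster reasoned that the step would sacrifice the conjugation through the carbon chain and create a divalent carbon. The forecaster judged that only the nitrogen lone pair and the remote amino groups could soften that carbon. The product should therefore lie far above the reactant. The forecaster argued that the amino groups would give little relief, because a neutral nitrogen with a lone pair and a hydroxyl group would be a poor acceptor. A step so strongly uphill was expected to have a late saddle point and to demand a barrier to match. At such a saddle point the forming C4-N2 bond should be almost made. The breaking C4-C3 bond should be stretched beyond bonding but should remain partly intact.

The first question for the calculation is energy: how high do the product and the saddle point stand? Unless something else is named, an energy here is an electronic energy at ωB97M-V/def2-TZVP on geometries from B3LYP-D3(BJ)/def2-SVP in the gas phase, and a barrier is counted from the minimum at the reactant end of the path. The step comes with a 39.9 kcal/mol reaction energy in electronic energy between the minima at the two ends of the path at ωB97M-V/def2-TZVP//B3LYP-D3(BJ)/def2-SVP in the gas phase. The climb to the saddle point comes out as an 81.6 kcal/mol barrier in electronic energy above the minimum at the reactant end of the path at ωB97M-V/def2-TZVP//B3LYP-D3(BJ)/def2-SVP in the gas phase. The blind forecast of 58.0 kcal/mol for the barrier in electronic energy above the minimum at the reactant end of the path at ωB97M-V/def2-TZVP//B3LYP-D3(BJ)/def2-SVP in the gas phase was 23.6 kcal/mol too low.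

Next comes the geometry of the saddle point, beginning with the bond that breaks. The path opens with C4-C3 at 1.46 Å at the reactant end of the path. The optimised structure has C4-C3 at 1.93 Å at the transition state; the forecast of 1.95 Å for C4-C3 was 0.02 Å too long, which counts as a hit. The bond that forms is the next length to ask about. The computed structure places C4-N2 at 1.53 Å. The forecast of 1.65 Å for C4-N2 was 0.12 Å too long, which counts as a hit. The path closes with C4-N2 at 1.44 Å at the product end of the path.

Charges and bond orders give a second view of the same structure. The bond orders are of Wiberg's kind, in the IAO basis and the charges are IAO charges, at B3LYP-D3(BJ)/def2-SVP. The path opens with a charge of -0.04 e on C3 at the reactant end of the path and arrives at a charge of -0.25 e on C3 at the transition state. The neighbouring carbon has a charge of 0.01 e on C4 at the reactant end of the path and a charge of 0.14 e on C4 at the transition state. The nitrogen has a charge of -0.09 e on N2 at the reactant end of the path and a charge of -0.01 e on N2 at the transition state. The two reacting bonds appear in the calculation with a C4-N2 bond order of 0.80 and a C4-C3 bond order of 0.36. C4-N2 has made 82% of its change in bond order, and C4-C3 has made 68% of its change in bond order. The two forming and breaking bonds have made 75% of their change in bond order on average, with a synchronicity of 0.91 at the transition state. The path runs in one stage, and along the path C4-N2 changes before C4-C3. The blind forecast that the transition state would be late holds: the saddle point is late.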